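In `CC(=O)c1ccc(/[CH:2]=[S+:3]/[O-:8])cc1`, C2 carries one hydrogen and a benzene ring with an acetyl group on it, and C2 is double-bonded to S3. S3 bears a formal positive charge, and O8 on it a formal negative charge. In `CC(=O)[C:6]#[CH:7]`, C6 carries an acetyl group, C7 carries a hydrogen, and a triple bond joins the two carbons.

The drawn reaction is `CC(=O)c1ccc(/[CH:2]=[S+:3]/[O-:8])cc1.CC(=O)[C:6]#[CH:7]>>CC(=O)c1ccc([C@@H:2]2[S:3][O:8][C:6](C(C)=O)=[CH:7]2)cc1`.

As drawn, from left to right, this step is a 1,3-dipolar cycloaddition of a sulfine (a thiocarbonyl oxide) to an alkyne.

The structures name the changes. C2-C7 forms, and O8-C6 forms. C2-S3 drops to a single bond, and C7-C6 drops to a double bond. C2, S3, O8, C6 and C7 make up a new ring of five atoms.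

How high is the barrier of this step, and is that one number or several? A convention comes first: the level is ωB97M-V/def2-TZVP//B3LYP-D3(BJ)/def2-SVP in the gas phase and the energies are given in electronic energy, unless something else is named; a barrier is counted from the separated molecules. On that convention the step has a barrier in electronic energy above the separated molecules at ωB97M-V/def2-TZVP//B3LYP-D3(BJ)/def2-SVP in the gas phase that comes to 15.5 kcal/mol.

What happens once the vibrations enter the energy? With their zero-point energy the step has a barrier in electronic energy with zero-point energy above the separated molecules at ωB97M-V/def2-TZVP//B3LYP-D3(BJ)/def2-SVP in the gas phase that comes to 16.4 kcal/mol. The next kind of energy is enthalpy, and the saddle point stands at a barrier in enthalpy above the separated molecules at ωB97M-V/def2-TZVP//B3LYP-D3(BJ)/def2-SVP in the gas phase that comes to 15.9 kcal/mol.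

And in free energy? Here the calculation has a barrier in free energy (harmonic, 1 atm) above the separated molecules at ωB97M-V/def2-TZVP//B3LYP-D3(BJ)/def2-SVP in the gas phase that comes to 29.3 kcal/mol. Going from electronic energy to free energy (harmonic, 1 atm) at B3LYP-D3(BJ)/def2-SVP in the gas phase raises the barrier, counted from the separated molecules, by 13.8 kcal/mol.

How are the soft vibrations treated? The treatment of low modes after Grimme gives each vibration an entropy between that of a harmonic oscillator and that of a free rotor, the softer the vibration the closer to the rotor, while zero-point energy and enthalpy stay harmonic. With it, the step has a barrier in free energy (low modes after Grimme, 1 atm) above the separated molecules at ωB97M-V/def2-TZVP//B3LYP-D3(BJ)/def2-SVP in the gas phase that comes to 30.2 kcal/mol.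

Does the standard state matter? With the standard state changed, the step has a barrier in free energy (harmonic, 1 M) above the separated molecules at ωB97M-V/def2-TZVP//B3LYP-D3(BJ)/def2-SVP in the gas phase that comes to 27.4 kcal/mol. The low-mode counterpart is a barrier in free energy (low modes after Grimme, 1 M) above the separated molecules at ωB97M-V/def2-TZVP//B3LYP-D3(BJ)/def2-SVP in the gas phase that comes to 28.3 kcal/mol.

From where is the barrier counted? So far every number has started from the separated molecules. The two molecules also form a complex, and that complex is a second zero. Counted from the complex of the two partners the barrier in electronic energy at B3LYP-D3(BJ)/def2-SVP in the gas phase is 9.1 kcal/mol higher than counted from the separated molecules. Keep basis-set superposition in mind: with a double-zeta basis, partners that sit close use each other's basis functions, so the complex and the saddle point both come out a few kcal/mol too low relative to the separated molecules.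

The step then has a barrier in electronic energy above the complex of the two partners at ωB97M-V/def2-TZVP//B3LYP-D3(BJ)/def2-SVP in the gas phase that comes to 21.9 kcal/mol. The same saddle point, taken in free energy, stands at a barrier in free energy (harmonic, 1 M) above the complex of the two partners at ωB97M-V/def2-TZVP//B3LYP-D3(BJ)/def2-SVP in the gas phase that comes to 24.5 kcal/mol.

Where does the step lead? It ends in the ring of `CC(=O)C1=C[C@H](c2ccc(C(C)=O)cc2)SO1`.

The path has a -57.0 kcal/mol reaction energy in electronic energy between the minima at the two ends of the path at B3LYP-D3(BJ)/def2-SVP in the gas phase.

The step has a -49.4 kcal/mol reaction energy in electronic energy between the minima at the two ends of the path at ωB97M-V/def2-TZVP//B3LYP-D3(BJ)/def2-SVP in the gas phase.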